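`[Rh+2:2]<-1<-2<-3<-4(<-[c]5([c]1([c-]4(C)[c]2(C)[c]35C)C)C)([O:1]C(C)=[O:6])<-[n:4]1c(ccc2c1CC(CC2=O)(C)C)-c1[cH:3]cc(OC)cc1`

We begin with what both sides share: N4 stays on Rh2, the pyridine ring keeps its fused ketone ring with the pair of methyl groups on one carbon, and the benzene ring keeps its methoxy group opposite the link to the pyridine carbon beside N4. Here is the step on our board: `[Rh+2:2]<-1<-2<-3<-4(<-[c]5([c]1([c-]4(C)[c]2(C)[c]35C)C)C)([O:1]C(C)=[O:6])<-[n:4]1c(ccc2c1CC(CC2=O)(C)C)-c1[cH:3]cc(OC)cc1>>[Rh+2:2]<-1<-2<-3<-4<-5([c:3]6cc(OC)ccc6-c6ccc7c([n:4]65)CC(C)(C)CC7=O)(<-[c]5(C)[c]4(C)[c-]1([c]2(C)[c]35C)C)<-[O:1]=C([OH:6])C`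

Arrows mark ligand atoms that lend electrons to the metal, and neighbouring carbons with arrows are held side-on as one unit. OrbMol v2 (a neural network potential) provided both geometries and energies. We look first at the left side. At the start Rh2 carries pentamethylcyclopentadienyl and acetate. The acetate has O1 on the metal and O6 free at the far side of its carbon, while H3 sits on C3, the benzene carbon next to the link. By the drawing, Rh2-C3 and H3-O6 form, and C3-H3 breaks. On the right side, a new ring runs through Rh2, C3, the linking carbons and N4, and the acetate has become acetic acid, held through O1. What happens here is a carbon-hydrogen cleavage at rhodium in which a bound carboxylate takes the hydrogen.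

The drawing leaves us some questions. Where does C3 sit as the step opens? At the start C3 is within reach of Rh2, a contact that is not drawn. What stands outside the barrier we are about to read? Opening the carboxylate chelate comes before this step and is not in the barrier. Does O1 stay on Rh2 all the way across? Rh2-O1 moves from 2.05 Å before the step to 2.11 Å in the transition structure and to 2.18 Å after the step. How does H3 travel from C3 to O6? The angle C3-H3-O6 is 164° at the saddle point.

Now we trace the shape across the three points. Rh2-C3 is 2.58 Å before the step, 2.21 Å in the transition structure and 2.03 Å after the step. C3-H3 is 1.09 Å before the step and 1.33 Å in the transition state. At the saddle point H3-O6 is 1.32 Å, after the step 0.98 Å. We turn to the angles at the metal. The angle N4-Rh2-C3 moves from 77° in the transition structure to 79° after the step. At the transition state the angle O1-Rh2-C3 comes to 101°.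

Then we write down the energies. OrbMol v2 approximates ωB97M-V/def2-TZVPD, and a small network taught at this level on like steps corrected the electronic energies. The whole is a singly charged cation, computed without a counterion. Gas-phase electronic energy is meant, counted from the starting form. We read a 7.2 kcal/mol barrier off the board. The barrier belongs to a single starting conformer. The end lies 8.4 kcal/mol below the start. That leaves 15.6 kcal/mol for the reverse step. We add one last note beside these figures: the electronic energies contain no zero-point energy, and a hydrogen moves in this step.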